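`CC(N(C)C)[C:5](C)(O)[CH2:1][NH2:8]`

In the reactant, C5 carries four groups: a methyl group, a hydroxyl group, a neighbouring carbon that bears a methyl group and a dimethylamino group, and the methylene carbon C1. C1 in turn holds the amino nitrogen N8 and two hydrogens, one of them H1. The step as drawn is `CC(N(C)C)[C:5](C)(O)[CH2:1][NH2:8]>>[NH2+:8]=[CH-:1].CC(N(C)C)[CH:5](C)O`. Across the arrow, C5-C1 breaks, C1-H1 breaks and C5-H1 forms, while C1-N8 gains double-bond character. One molecule gives two. The small fragment holds C1 and N8, with a formal negative charge on C1 and a formal positive charge on N8. The other fragment keeps the hydroxyl and dimethylamino groups and has the former H1 on C5.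

How high is the barrier to this change, what reaction energy goes with it, and how far does the barrier shift from one level to another? The discussion concerns this one saddle point and these levels alone. The saddle point and the minima on both sides were optimised at B3LYP-D3(BJ)/def2-SVP. At the saddle point, three of the four named atoms, C1, C5 and H1, form a ring, and C1-N8 lies outside it. Every other level in this discussion is a single point on those structures.

Energies are given in electronic energy at B3LYP-D3(BJ)/def2-SVP in the gas phase, unless something else is named, and a barrier is counted from the minimum at the reactant end of the path. On that footing the step has a barrier of 75.6 kcal/mol in electronic energy above the minimum at the reactant end of the path at B3LYP-D3(BJ)/def2-SVP in the gas phase. Beside this barrier stands a 50.3 kcal/mol reaction energy in electronic energy between the minima at the two ends of the path at B3LYP-D3(BJ)/def2-SVP in the gas phase.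

What does a single point at M06-2X/def2-TZVP give? The calculation finds a barrier of 83.7 kcal/mol in electronic energy above the minimum at the reactant end of the path at M06-2X/def2-TZVP//B3LYP-D3(BJ)/def2-SVP in the gas phase. With it comes a 52.9 kcal/mol reaction energy in electronic energy between the minima at the two ends of the path at M06-2X/def2-TZVP//B3LYP-D3(BJ)/def2-SVP in the gas phase. How large is the shift in the barrier against the geometry's own level? Going from B3LYP-D3(BJ)/def2-SVP to M06-2X/def2-TZVP//B3LYP-D3(BJ)/def2-SVP, in electronic energy in the gas phase, raises the barrier, counted from the minimum at the reactant end of the path, by 8.0 kcal/mol.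

One further single point remains, and the same two questions apply. It yields a barrier of 83.6 kcal/mol in electronic energy above the minimum at the reactant end of the path at ωB97M-V/def2-TZVP//B3LYP-D3(BJ)/def2-SVP in the gas phase. Alongside stands a 51.2 kcal/mol reaction energy in electronic energy between the minima at the two ends of the path at ωB97M-V/def2-TZVP//B3LYP-D3(BJ)/def2-SVP in the gas phase. For the shift in the barrier, going from B3LYP-D3(BJ)/def2-SVP to ωB97M-V/def2-TZVP//B3LYP-D3(BJ)/def2-SVP, in electronic energy in the gas phase, raises the barrier, counted from the minimum at the reactant end of the path, by 7.9 kcal/mol.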